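Look at which groups sit on the reacting atoms in this step: `C1CC1[N+:8](=[CH2:9])[O-:4].C[C:7]#[C:3]Br>>C[C:7]1=[C:3](Br)[O:4][N:8](C2CC2)[CH2:9]1`. The step drawn here, read from left to right, is a 1,3-dipolar cycloaddition of a nitrone to an alkyne. On the left you have the nitrone `[CH2:9]=[N+:8]([O-:4])C1CC1`. C9 is a methylene end, double-bonded to N8, and N8 also bears the cyclopropyl group and O4. What formal charges do you see there? Plus on N8, minus on O4. Its partner is the alkyne `C[C:7]#[C:3]Br`, where a triple bond joins C7, which carries a methyl group, to C3, which carries a bromine atom. On the right you have one neutral molecule, `C[C:7]1=[C:3](Br)[O:4][N:8](C2CC2)[CH2:9]1`, with a ring of five atoms. Which bonds are new? Two form: C9-C7 joins the methylene end to the methyl-bearing alkyne carbon, and O4-C3 joins the oxygen to the bromine-bearing alkyne carbon. And which bonds are gone? No pair of atoms parts company as drawn. The double bond C9-N8 drops to a single bond, and the triple bond C7-C3 drops to a double bond. Where are the formal charges on the right? Neither N8 nor O4 carries one. By reaction energy is meant the difference between the separate, relaxed molecules of the two sides; the two levels differ in how the energy is computed, not in the structures: the geometries are those of B3LYP-D3(BJ)/def2-SVP; electronic energies in the gas phase are used throughout. At M06-2X/def2-TZVP this step's reaction energy is -50.0 kcal/mol; at ωB97M-V/def2-TZVP it is -53.8 kcal/mol: the reaction energy shifts by -3.8 kcal/mol. In this class, with 416 steps counted, shifts run from -3.7 kcal/mol to -1.9 kcal/mol in eight cases of ten, with a median of -2.8 kcal/mol; this step is among those counted and lies under that span. With a further step of this class in hand, the reaction energy at ωB97M-V/def2-TZVP is estimated as the one at M06-2X/def2-TZVP less 2.8 kcal/mol; 0.9 kcal/mol is the margin, as far as that span reaches from the median; it is the shift's spread that the margin measures: how near either level comes to the true value is another matter. Applied to this step, the rule turns -50.0 kcal/mol into -52.8 kcal/mol (less 2.8 kcal/mol), where ωB97M-V/def2-TZVP gives -53.8 kcal/mol; the two values lie 1.0 kcal/mol apart, outside the margin.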